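`[Pd+:6]<-1<-2(<-[CH:4](=[CH2:3]1)C(OC)=O)([c:5]1c(ccc3ccccc31)CC1N[S@@](ON=1)=O)<-[P:1](C(C)C)(CC[P:2]2(C(C)C)C(C)C)C(C)C`

A: Both sides of this step keep the palladium, the ethane bridge between P1 and P2 with two isopropyl groups on each phosphorus, the methyl ester, and the naphthalene.

B: The naphthalene also keeps its methylene on the ring carbon next to C5, and that methylene carries a five-membered ring of carbon, nitrogen, sulfur, oxygen and nitrogen, with an oxo group on the sulfur.

A: Here is the whole step: `[Pd+:6]<-1<-2(<-[CH:4](=[CH2:3]1)C(OC)=O)([c:5]1c(ccc3ccccc31)CC1N[S@@](ON=1)=O)<-[P:1](C(C)C)(CC[P:2]2(C(C)C)C(C)C)C(C)C>>[Pd+:6]<-1<-2(<-[P:1](C(C)C)(CC[P:2]2(C(C)C)C(C)C)C(C)C)[C@@H:4]([CH2:3][c:5]21c1ccccc1ccc2CC1=NO[S@@](=O)N1)C(=O)OC`.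

B: The drawing shows an insertion of an alkene into a bond between cationic palladium and an aryl carbon.

A: Read the metal first: Pd6 holds P1, P2, the naphthalene carbon C5, and the alkene C3-C4 side-on, where C4 bears the ester and C3 is the methylene end. The ligands on Pd6 at the start include bis(diisopropylphosphino)ethane.

B: The complex carries one positive charge, with no counterion.

A: Behind energies and structures stands a neural network potential, OrbMol v2.

B: As drawn, C5-C3 forms, C3-C4 drops to a single bond, Pd6-C3 breaks and Pd6-C5 loosens. At the finish Pd6 carries C4, which bears the ester and one hydrogen, and the drawn ring through Pd6, C4, C3 and C5 has four members.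

A: What lies opposite what on the metal, and does the form rearrange?

B: On Pd6, C5 lies opposite P2 at the start and C4 opposite P1 at the end; forms with the ligands rearranged were not computed.

A: Where does the alkene lie before the step begins?

B: At the start the alkene already lies near the plane of the other ligands, and the cost of turning it from an upright form is not counted.

A: What becomes of C5 at the finish?

B: At the end C5 still fills a site on Pd6, and the drawing gives this looser hold as an arrow.

A: Now walk the three points, beginning with the carbons. C5-C3 reads 2.07 Å at the top, against 2.68 Å at the outset and 1.53 Å at the finish. At the outset C4-C3 is 1.36 Å, at the top 1.42 Å, at the finish 1.53 Å.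

B: Then the metal. Pd6-C5 is 2.10 Å at the outset and 2.17 Å at the top. Pd6-C3 runs from 2.36 Å at the outset to 2.35 Å at the top and to 2.74 Å at the finish. At the top Pd6-C4 is 2.16 Å, at the finish 2.10 Å.

A: And the phosphorus atoms? Pd6-P2 moves from 2.43 Å through 2.35 Å at the top to 2.29 Å. Pd6-P1 is 2.29 Å at the outset, 2.31 Å at the top and 2.36 Å at the finish.

B: OrbMol v2 imitates ωB97M-V/def2-TZVPD, and a small network trained at that level on like steps corrected its electronic energies.

A: What does the step cost, then?

B: Numbers mean gas-phase electronic energy, counted from the first minimum, except where stated.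

A: The step takes a climb of 4.5 kcal/mol in electronic energy to the saddle point.

B: One initial conformer lies behind the barrier.

A: Beside it stands 4.0 kcal/mol as the free energy of activation at 298 K and one atmosphere (Grimme's treatment of low modes).

B: Thermal terms stem from the potential without the correction.

A: And how far down does the step end?

B: Counted from the start, the final form is 17.2 kcal/mol lower in electronic energy, and in free energy at 298 K, end minus start is -15.8 kcal/mol.

A: That leaves 21.7 kcal/mol in electronic energy for the reverse step.

B: The other steps of the cycle were left out.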